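Two bonds have to form in `[CH:4]#[N+:3][NH-:6].c1coc([CH:1]=[O:9])n1>>c1coc([C@@H:1]2[NH:6][N:3]=[CH:4][O:9]2)n1`: C4-O9 and N6-C1. No bond breaks as drawn. O9-C1 drops to a single bond. C4-N3 is drawn triple on the left and double on the right. N3-N6 is drawn single on both sides. As drawn, from left to right, this step is a 1,3-dipolar cycloaddition of a nitrile imine to a carbonyl group. Partner A is `[CH:4]#[N+:3][NH-:6]`, which bears N3, C4 and N6, and partner B is `[O:9]=[CH:1]c1ncco1`, which bears C1 and O9.

Now the groups. In partner A, C4 and N6 each carry one hydrogen, N3 is drawn with a positive charge and N6 with a negative charge. In partner B, C1 carries one hydrogen and a five-membered ring holding one oxygen and one nitrogen, joined through the carbon between those two atoms. C1, O9, C4, N3 and N6 end up in one new five-membered ring. I have two questions to settle. How far do the new bonds get at the saddle point? Which partner gives electrons?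

I start with distance. The optimised structure has C4-O9 at 2.07 Å and N6-C1 at 2.17 Å at the transition state. Distance alone leaves the progress open, so I turn to bonding. The bond orders are of Wiberg's kind, in the IAO basis and the charges are IAO charges, at B3LYP-D3(BJ)/def2-SVP. The bond order of C4-O9 at the transition state, 0.27, and that of N6-C1, 0.31, are about the same. What about the bonds already present? The same structure holds a C4-N3 bond order of 2.19 at the transition state, an O9-C1 bond order of 1.57 and an N3-N6 bond order of 1.39. Where does this point lie between the two ends? The two forming bonds have made 28% of their change in bond order on average, and the transition state is early. Is there a hidden stop along the way? The path runs in one stage, and along the path N6-C1 and C4-O9 change together.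

Next, the electrons. Two orbital pairings are open, one in each direction. The gap from the HOMO of partner B to the LUMO of partner A at B3LYP-D3(BJ)/def2-SVP, 6.9 eV, is larger than the gap from the HOMO of partner A to the LUMO of partner B at B3LYP-D3(BJ)/def2-SVP, 4.2 eV. I check the atoms as well. Partner A holds C4 with a charge of -0.20 e at the reactant end of the path and C4 with a charge of 0.00 e at the transition state. Partner B holds O9 with a charge of -0.38 e at the reactant end of the path and O9 with a charge of -0.42 e at the transition state.

Only the energy remains. How high is the climb? What follows is electronic energy at PBE0-D3(BJ)/def2-TZVP on geometries from B3LYP-D3(BJ)/def2-SVP in the gas phase wherever nothing else is named, with each barrier counted from the complex of the two partners. The calculation gives a 10.8 kcal/mol barrier in electronic energy above the complex of the two partners at PBE0-D3(BJ)/def2-TZVP//B3LYP-D3(BJ)/def2-SVP in the gas phase. Where does the step end? The new ring comes with a reaction energy in electronic energy between the minima at the two ends of the path at PBE0-D3(BJ)/def2-TZVP//B3LYP-D3(BJ)/def2-SVP in the gas phase that comes to -47.3 kcal/mol.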